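`[Cl:7][C:9][Cl:3].CC(C)(c1ccc(C(F)(F)F)cc1)[C:2]#[CH:6]`

C9-C6 and C9-C2 are the two bonds to make in `[Cl:7][C:9][Cl:3].CC(C)(c1ccc(C(F)(F)F)cc1)[C:2]#[CH:6]>>CC(C)(c1ccc(C(F)(F)F)cc1)[C:2]1=[CH:6][C@@:9]1([Cl:7])[Cl:3]`. As drawn, from left to right, this step is an addition of a singlet carbene to an alkyne (a cyclopropene forms). No bond is broken as drawn, and every atom of both molecules is still present in the product.

Which molecule brings C9? It is `[Cl:7][C:9][Cl:3]`, a single carbon atom that carries two chlorine atoms, Cl7 and Cl3, and no other substituent. C9 has two bonds as drawn, and no atom in this molecule carries a formal charge.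

Which molecule brings the other two reacting atoms? It is `[CH:6]#[C:2]C(C)(C)c1ccc(C(F)(F)F)cc1`, a terminal alkyne with a triple bond between C2 and C6. C6 is the end of the chain and carries one hydrogen atom. C2 is bonded to a quaternary carbon, which bears two methyl groups and a benzene ring. That six-membered ring carries a trifluoromethyl group in the para position. The two ends of the triple bond therefore carry different substituents: a hydrogen atom on C6 and a carbon substituent on C2. C9 has to bond to both of them.

What is new in the product? `CC(C)([C:2]1=[CH:6][C:9]1([Cl:7])[Cl:3])c1ccc(C(F)(F)F)cc1` contains a three-membered ring made of C2, C6 and C9. C9-C6 and C9-C2 are its two new single bonds. The ring holds one double bond where the alkyne held its triple bond. C9 now has four bonds and bears Cl7 and Cl3, C6 bears its hydrogen atom, and C2 bears the quaternary carbon.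

Counted from the complex of the two partners: electronic energies, gas phase, geometries from B3LYP-D3(BJ)/def2-SVP throughout. Counted from the separated molecules this step's barrier at M06-2X/def2-TZVP is 1.6 kcal/mol: the two first bind to a complex 5.0 kcal/mol below them, and it is from that complex that the climb to the saddle point starts; so the barriers here count from it.

From M06-2X/def2-TZVP to ωB97M-V/def2-TZVP this step's barrier goes from 6.6 kcal/mol to 7.3 kcal/mol: by +0.7 kcal/mol. The 111 steps of its class computed alike show +0.9 kcal/mol in the median for that change, eight of ten between +0.4 kcal/mol and +1.6 kcal/mol: this step lies inside that span. The barrier at M06-2X/def2-TZVP with the class's median added came within 0.7 kcal/mol of the barrier at ωB97M-V/def2-TZVP in eight of ten or more of these steps: allow for as much on a next step of the class. For this step the sum is 7.5 kcal/mol and the barrier at ωB97M-V/def2-TZVP 7.3 kcal/mol: 0.2 kcal/mol apart, within the allowance; with nothing added the two barriers lie 0.7 kcal/mol apart; this step is one of the 111 steps counted.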